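I was handed `O=[C:3]=[NH:6].C#[C:7]/[C:5](CC)=[N:1]\[H]>>C#[C:7][C:3](=O)[NH2:6].CC[C:5]#[N:1]`: which bonds change in this step, and how high is the way across?

Good question, and the drawing answers the first part of it, so begin there. In `[H]/[N:1]=[C:5](\[C:7]#C)CC`, C5 carries two groups, an ethyl group and an ethynyl group joined through C7, and it is double-bonded to N1. That N1 bears H1. In `[NH:6]=[C:3]=O`, C3 has two neighbours, the oxygen and N6, with a double bond to each, and N6 bears its own hydrogen.

Now compare the two sides of the arrow. The products are `C#[C:7][C:3]([NH2:6])=O` and `CC[C:5]#[N:1]`. C7 ends up on C3, so C3-C7 forms and C5-C7 breaks. H1 ends up on N6, so N6-H1 forms and N1-H1 breaks. As drawn, C5-N1 goes from a double bond to a triple bond, and C3-N6 drops to a single bond. Two bonds form and two break in this one step. The reacting atoms C3, C7, C5, N1, H1 and N6 make a ring of six at the transition state.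

A forecaster working from the structures alone would start with the carbon that has to move. The forecaster reasoned that the stiff linear carbon C7 would be poorly suited to a bridging position. It argued that cleaving a carbon-carbon single bond to an unsaturated carbon would be costly. It assumed that the modest basicity of N6 would do little to lower the barrier. The forecaster judged the barrier from these costs. The forecaster thought that the light proton would adjust cheaply between N1 and N6. It expected N1-H1 to change before C5-C7, which would still be largely intact at the saddle. It inferred from that imbalance that the transition state would be late. It pictured a path that would pass through one saddle in one stage, with no discrete intermediate.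

Now to the calculation, which needs two conventions. The level is B3LYP-D3(BJ)/def2-SVP in the gas phase and the energies are given in electronic energy, unless something else is named; a barrier is counted from the complex of the two partners. The charges are IAO charges and the bond orders are of Wiberg's kind, in the IAO basis.

Keep your eye on two pairs: the two carbon-carbon bonds at C7 and the two bonds to H1. At the start of the stretch the question is simply where these atoms stand. At 1% of the stretch of the path in which the bonds change the electronic energy at B3LYP-D3(BJ)/def2-SVP in the gas phase is 22.1 kcal/mol above the complex of the two partners, with C3-C7 at 2.36 Å (bond order 0.06), N6-H1 at 1.82 Å (0.07), C5-C7 at 1.46 Å (1.04), N1-H1 at 1.02 Å (0.84).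

Where along this stretch does the top of the climb come? The transition state lies at 48% of the stretch of the path in which the bonds change. And how high is it? The climb comes out as a barrier of 49.8 kcal/mol in electronic energy above the complex of the two partners at B3LYP-D3(BJ)/def2-SVP in the gas phase. Beside it stands a barrier of 58.9 kcal/mol in electronic energy above the complex of the two partners at ωB97M-V/def2-TZVP//B3LYP-D3(BJ)/def2-SVP in the gas phase. The blind forecast of 40.0 kcal/mol for the barrier in electronic energy above the complex of the two partners at B3LYP-D3(BJ)/def2-SVP in the gas phase was 9.8 kcal/mol too low.

At that saddle, compare the members of the ring with one another. C3-C7 is further along than C5-C7 at the transition state, and N1-H1 and N6-H1 are about equally far along at the transition state. As to where the saddle stands, the blind forecast that the transition state would be late does not hold: judged by how far the bond changes have come, the transition state is central.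

Do the bonds change together or one after the other? Take the carbon-carbon pair and then the pair at the hydrogen. Along the path C3-C7 changes before C5-C7. In numbers, C3-C7 reaches half of its change at 41% of the stretch of the path in which the bonds change, and C5-C7 reaches half of its change at 62% of that stretch. At the hydrogen, along the path N1-H1 and N6-H1 change together. Then the sequence across the two pairs: the blind forecast that N1-H1 would change before C5-C7 along the path has the numbers leaning its way: the bond orders past the saddle, given below, put N1-H1 ahead, though it does not lead by enough on every measure for a firm call. The forecast that the path would run in one stage holds: along the path the bonds change in one stage.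

Now move past the saddle to a point where the same two pairs can be read again. At 75% of the stretch of the path in which the bonds change the electronic energy at B3LYP-D3(BJ)/def2-SVP in the gas phase is 31.5 kcal/mol above the complex of the two partners, with C3-C7 at 1.53 Å (bond order 0.90), N6-H1 at 1.03 Å (0.78), C5-C7 at 1.93 Å (0.34), N1-H1 at 1.69 Å (0.12). The point at 75% of that stretch is not the path's end: its energy stands 37.0 kcal/mol above the minimum at the product end of the path. The overall balance is a -5.5 kcal/mol reaction energy in electronic energy between the minima at the two ends of the path at B3LYP-D3(BJ)/def2-SVP in the gas phase.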